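In `C=C/[CH:3]=[N+:8](/C)[O-:6].O=C1OC[CH:1]=[CH:4]1>>C=C[C@@H:3]1[N:8](C)[O:6][C@H:1]2COC(=O)[C@@H:4]12` the bonds to be made are C3-C4 and O6-C1. C3 carries the vinyl group and is doubly bonded to N8, which bears the methyl group, O6 and a positive formal charge, while O6 bears a negative formal charge. C4 and C1 are the alkene carbons of a five-membered ring, with C4 joined to the carbonyl carbon and C1 to the methylene carbon. Of the drawn double bonds, C3-N8 drops to a single bond, and C4-C1 drops to a single bond. Nothing in the drawing breaks outright.

The step drawn here, read from left to right, is a 1,3-dipolar cycloaddition of a nitrone to an alkene.

At the saddle point the reacting atoms form a ring of five atoms, and the shape is endo: the rest of the alkene's ring, the ring that holds C4 and C1, points to the side of the dipole's middle atom, N8. This saddle point and the minima on both sides were optimised at B3LYP-D3(BJ)/def2-SVP; every other level named below is a single point on those geometries. How high is the barrier at each level, and how far does each number lie from that of the geometry's own level? What does each level give for the reaction energy?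

Here the level is B3LYP-D3(BJ)/def2-SVP in the gas phase, energies are told in electronic energy and a barrier is measured from the separated molecules, save where something else is named. For the geometry's own level the calculation gives a 7.4 kcal/mol barrier above the separated molecules, in electronic energy at B3LYP-D3(BJ)/def2-SVP in the gas phase. The other level on the same basis set yields a 16.6 kcal/mol barrier above the separated molecules, in electronic energy at B3LYP/def2-SVP//B3LYP-D3(BJ)/def2-SVP in the gas phase. A change of basis set brings a 13.6 kcal/mol barrier above the separated molecules, in electronic energy at B3LYP-D3(BJ)/def2-TZVP//B3LYP-D3(BJ)/def2-SVP in the gas phase. A further functional comes to an 11.0 kcal/mol barrier above the separated molecules, in electronic energy at ωB97M-V/def2-TZVP//B3LYP-D3(BJ)/def2-SVP in the gas phase. One more, on a basis set of its own, stands at an 11.7 kcal/mol barrier above the separated molecules, in electronic energy at ωB97X-D/6-311+G(d,p)//B3LYP-D3(BJ)/def2-SVP in the gas phase.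

Now the reaction energies, in the same order of levels. The geometry's own level yields a -22.4 kcal/mol reaction energy between the separate, relaxed molecules of the two sides, in electronic energy at B3LYP-D3(BJ)/def2-SVP in the gas phase. Its neighbour on the same basis set brings a -15.2 kcal/mol reaction energy between the separate, relaxed molecules of the two sides, in electronic energy at B3LYP/def2-SVP//B3LYP-D3(BJ)/def2-SVP in the gas phase. The change of basis set comes to a -15.7 kcal/mol reaction energy between the separate, relaxed molecules of the two sides, in electronic energy at B3LYP-D3(BJ)/def2-TZVP//B3LYP-D3(BJ)/def2-SVP in the gas phase. The next functional stands at a -29.1 kcal/mol reaction energy between the separate, relaxed molecules of the two sides, in electronic energy at ωB97M-V/def2-TZVP//B3LYP-D3(BJ)/def2-SVP in the gas phase. The one after it gives a -26.2 kcal/mol reaction energy between the separate, relaxed molecules of the two sides, in electronic energy at ωB97X-D/6-311+G(d,p)//B3LYP-D3(BJ)/def2-SVP in the gas phase.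

How far, then, does each barrier lie from the reference? The levels are taken in the same order. For the neighbour on the same basis set, with B3LYP-D3(BJ)/def2-SVP as the reference, B3LYP/def2-SVP//B3LYP-D3(BJ)/def2-SVP gives a barrier, counted from the separated molecules, that is 9.2 kcal/mol higher, in electronic energy in the gas phase. For the change of basis set, with B3LYP-D3(BJ)/def2-SVP as the reference, B3LYP-D3(BJ)/def2-TZVP//B3LYP-D3(BJ)/def2-SVP gives a barrier, counted from the separated molecules, that is 6.2 kcal/mol higher, in electronic energy in the gas phase. For the next functional, with B3LYP-D3(BJ)/def2-SVP as the reference, ωB97M-V/def2-TZVP//B3LYP-D3(BJ)/def2-SVP gives a barrier, counted from the separated molecules, that is 3.6 kcal/mol higher, in electronic energy in the gas phase. For the one after it, with B3LYP-D3(BJ)/def2-SVP as the reference, ωB97X-D/6-311+G(d,p)//B3LYP-D3(BJ)/def2-SVP gives a barrier, counted from the separated molecules, that is 4.3 kcal/mol higher, in electronic energy in the gas phase.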